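Question: for the fragmentation `C#[C:5][CH2:3][C:2](=C)[N:6](C)C>>C=[C:2]=[CH2:3].C#[C:5][N:6](C)C`, how high is the barrier, how long are the two breaking bonds at the saddle point, and where does the saddle point lie between the two sides?

The forecaster could see the drawn structures, the list of changing bonds, and the level and medium that were asked for; it could see no energy, no length and no bond order. The structures show this much. In the reactant `C#[C:5][CH2:3][C:2](=C)[N:6](C)C` the dimethylamino nitrogen N6 is bonded to C2, and the methylene carbon C3 joins C2 to the alkyne carbon C5. On the product side stand `C=[C:2]=[CH2:3]` and `C#[C:5][N:6](C)C`. Between the two sides N6-C5 forms, C3-C5 breaks and N6-C2 breaks, while C3-C2 rises to a double bond. The reacting atoms form a ring of four atoms at the transition state.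

The forecaster reasoned that two sigma bonds are given up and that only one sigma bond and one cumulated pi bond come back. It expected a four-membered ring to give poor orbital overlap, and it expected C5 to bend away from linearity in order to take up nitrogen. The forecaster thought that the nitrogen lone pair could help somewhat by attacking the in-plane pi system of the alkyne. The barrier should nevertheless be very high, in the forecaster's view. The forecaster argued that a step costing so much energy should have a transition state like the products, with both breaking bonds stretched. It expected N6-C2 to be largely broken, since nitrogen would have shifted toward C5. It expected C3-C5 to be stretched as well, though to a lesser distance, since the carbon-carbon cleavage should accompany the arrival of nitrogen at C5.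

The saddle point and the energies are the RGD1 data set's: electronic energies at B3LYP-D3/TZVP in the gas phase, each side as the set optimised it, each molecule on its own. The set assigned the saddle point to this reaction with a trained classifier and reports no path followed from it at a DFT level. Bond orders (Wiberg, IAO basis) and IAO charges are ours, at B3LYP-D3(BJ)/def2-SVP on the set's geometries.

The geometry comes before the energies. The optimised saddle point has a C3-C5 distance of 2.37 Å at the transition state. On this carbon-carbon distance: the forecast of 2.00 Å for C3-C5 is 0.37 Å shorter than the calculated value. The other breaking bond appears with an N6-C2 distance of 1.56 Å. The forecast of 2.15 Å for N6-C2 is 0.59 Å longer than the calculated value. The forming bond shows an N6-C5 distance of 1.45 Å.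

The bond orders say how far each bond has changed: N6-C5 has made 80% of its change in bond order, and C3-C5 has made 80% of its change in bond order. For the bond from nitrogen to C2, N6-C2 has made 27% of its change in bond order. Across the ring, the three forming and breaking bonds have made 63% of their change in bond order on average. As to the place of the saddle point between the two sides, the blind forecast that the transition state would be late holds: the saddle point is late.

Now the energies. The two sides differ by a reaction energy that comes to 35.3 kcal/mol. For the way back there is a reverse barrier above the separate products that comes to 48.6 kcal/mol. In the forward direction the calculation finds a barrier above the reactant that comes to 83.9 kcal/mol. The blind forecast of 95.0 kcal/mol for the barrier lies 11.1 kcal/mol over the calculated value.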